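`C[N+:8]([B-:2](F)(F)[CH2:5][C:3](c1cccc(C#N)c1)=[CH2:6])=[CH2:4]>>C[N:8]([B:2](F)F)[CH2:4][CH2:6][C:3](c1cccc(C#N)c1)=[CH2:5]`

`C[N+:8]([B-:2](F)(F)[CH2:5][C:3](c1ccoc1)=[CH2:6])=[CH2:4]>>C[N:8]([B:2](F)F)[CH2:4][CH2:6][C:3](c1ccoc1)=[CH2:5]`

Read from left to right, both reactions drawn here are of one class: each is a transfer of the allyl group from boron to the imine carbon within the adduct of an allylborane with an imine, over a ring of six, giving an aminoborane.

One thing differs between these two drawings: the 3-cyanophenyl member carries a 3-cyanophenyl group on C3, and the 3-furyl member carries a 3-furyl group there. The 3-cyanophenyl group is a benzene ring with a cyano group meta to its bond to C3. The 3-furyl group is a five-membered ring of four carbons and one oxygen, joined to C3 through a ring carbon that is not bonded to the oxygen.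

The rest of the reactant is the same in both. B2 bears two fluorines and is bonded to N8 and to the methylene carbon C5. N8 carries a methyl group and a double bond to the methylene carbon C4; it has the formal positive charge, and B2 has the formal negative one. C5 is bonded to C3, and C3 has a double bond to the methylene carbon C6.

In the reaction, C6-C4 forms and C5-B2 breaks. In the same step, C6-C3 and N8-C4 each drop to a single bond, and C3-C5 rises to a double bond. The changed group sits on C3, an atom that stays bonded to the same neighbours. C3 stands next to C6, an end of the new bond, and next to C5, an end of the broken one.

Each product is a neutral aminoborane. N8 holds the methyl group, B2 with its two fluorines, and C4. C4 is bonded to C6, and C6 to C3, which keeps its group and has a double bond to the methylene carbon C5.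

No lower barrier is named where the two lie within 1.0 kcal/mol; the two barriers have the same kind of zero: the reactant at its lowest located minimum; the kind of energy and the medium stay the same throughout: electronic energy, in the gas phase; each structure is the one optimised at B3LYP-D3(BJ)/def2-SVP, whatever the level of its energy.

At B3LYP-D3(BJ)/def2-SVP the barrier is 13.6 kcal/mol for the 3-cyanophenyl member and 11.7 kcal/mol for the 3-furyl member; the gap is 1.9 kcal/mol, and the lower barrier is the 3-furyl member's.

For the 3-cyanophenyl member the barrier at ωB97M-V/def2-TZVP is 18.0 kcal/mol, for the 3-furyl member it is 16.1 kcal/mol; between the two lies a gap of 1.9 kcal/mol, the 3-furyl member being the lower.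

With the change of level the 3-cyanophenyl member's barrier moves by +4.4 kcal/mol and the 3-furyl member's by +4.4 kcal/mol; the gap, the 3-furyl member's barrier less the 3-cyanophenyl member's, stays at -1.9 kcal/mol: unchanged to the tenth.

Over 101 counted pairs, made of 97 reactions of this class, a gap moves by 0.4 kcal/mol in the median where a barrier moves by 4.1 kcal/mol (sizes alone), and by 0.7 kcal/mol or less in eight pairs of ten; where the gap is called at B3LYP-D3(BJ)/def2-SVP, in 71 pairs, the order holds at ωB97M-V/def2-TZVP in 70, turns in none and is too close to call in 1; the count takes in this pair too.

For a further pair of this class, take the gap at B3LYP-D3(BJ)/def2-SVP as the estimate of the gap at ωB97M-V/def2-TZVP, usually to within 0.7 kcal/mol; a barrier by itself moves by 4.1 kcal/mol in the median, at least twice as far as a gap (0.4 kcal/mol); what is counted is what the change of level does to a pair's gap, not the error of either level.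

This pair's own move of the gap, 0.0 kcal/mol, lies within the 0.7 kcal/mol that covers eight cases of ten; the 3-furyl member has the lower barrier at B3LYP-D3(BJ)/def2-SVP and at ωB97M-V/def2-TZVP alike: the order holds.

How often such an estimate holds was counted on some computed cases of the class; for further cases it may hold less often.

The members are compared by their boat transition states, and the chair ones are left out.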